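`N/[N:4]=[CH:2]\[C:5](N)=[CH:3]\O`

Let us start with the bonds. One bond has to be made: C3-N4 forms, and with it a ring closes. Nothing is cut outright. Around that new bond the drawing shifts: C5-C3 drops to a single bond, C5-C2 rises to a double bond, and C2-N4 drops to a single bond.

We write the open chain as `N/[N:4]=[CH:2]\[C:5](N)=[CH:3]\O`. N4 carries an amino group and is doubly bonded to C2. C2 is joined to C5, which bears the other amino group, and C5 is doubly bonded to C3, the carbon with the hydroxyl group. The two ends of this chain of four atoms are N4 and C3. Joining them gives `N[N:4]1[CH:2]=[C:5](N)[CH:3]1O`, a ring of four atoms as drawn, with the hydroxyl group still on C3 and the amino group still on N4.

At the saddle point the reacting atoms form a ring of four atoms as well: C3, N4, C2 and C5.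

What do we want to know? How high is the climb? Where on the path does the top lie? How long is C3-N4 near the top, and how long near the product end? Do the four bonds change in one go or in separate phases?

Two conventions go on the board. For the energies, barriers are counted from the minimum at the reactant end of the path; unless something else is named they are given in electronic energy, in the gas phase, at B3LYP-D3(BJ)/def2-SVP. For the bonds, the bond orders are of Wiberg's kind, in the IAO basis.

Now we walk along the path from the open chain, and the thing to watch is the gap between C3 and N4. We ask for the top of the profile, and in the calculation the transition state comes at 44% of the stretch of the path in which the bonds change. The climb to it comes out as a barrier of 54.8 kcal/mol in electronic energy above the minimum at the reactant end of the path at B3LYP-D3(BJ)/def2-SVP in the gas phase. On the same geometries the second method puts beside it a barrier of 55.3 kcal/mol in electronic energy above the minimum at the reactant end of the path at ωB97M-V/def2-TZVP//B3LYP-D3(BJ)/def2-SVP in the gas phase.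

What does the molecule look like just past the summit? We look at the contact between the chain ends, where 49% into the stretch of the path in which the bonds change, the electronic energy at B3LYP-D3(BJ)/def2-SVP in the gas phase stands at 54.6 kcal/mol above the minimum at the reactant end of the path; C3-N4 is 2.13 Å long (bond order 0.52).

That leads to the question of how the changes are spread over the path. As for the closing bond, C3-N4 reaches half of its change at 45% of the stretch of the path in which the bonds change. For the set of four bonds, along the path the bonds change in one stage. As to the position of the summit, judged by how far the bond changes have come, the transition state is central.

What remains is the product side. The ring is closing, and we look once again at the distance between C3 and N4 and at the energy that goes with it, this time near the end of the stretch: 95% into the stretch of the path in which the bonds change, the electronic energy at B3LYP-D3(BJ)/def2-SVP in the gas phase stands at 36.6 kcal/mol above the minimum at the reactant end of the path; C3-N4 is 1.70 Å long (bond order 0.83).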